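Notes on this one, for later use. What the forecaster could see: the structures, the bonds that change, the level, the medium and the question asked. What it could not see: any number of the calculation.

The reaction it had in front of it is `COC(OC)[C@@H:5]1[CH2:6][C@@H:4]2[CH:3]=[CH:10][C@H:1]1[CH:8]=[CH:11]2>>COC(OC)[CH:5]=[CH2:6].[cH:4]1[cH:3][cH:10][cH:1][cH:8][cH:11]1`.

As drawn, from left to right, this step is a retro-Diels-Alder loss of an alkene from a bicyclooctadiene to an arene.

Reading the labels, C1 and C4 are the bridgeheads of the bicycle, and three two-carbon bridges join them. C3 and C10 share one double bond, C8 and C11 share the other, and C5 and C6 are the saturated pair. Each bridgehead holds one atom of each bridge: C1 is bonded to C5, C8 and C10, and C4 is bonded to C6, C3 and C11. C5 carries the acetal group with its two methoxy groups, and C6 is a plain methylene. The two bonds that break are C1-C5 and C4-C6, and they take the whole saturated bridge away. C5-C6 rises to a double bond and leaves as the alkene that keeps the acetal group. C1, C10, C3, C4, C11 and C8 remain as the arene. The arene is a six-membered ring, and one molecule has become two.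

Now the forecast. The forecaster reasoned that forming the new ring and a second molecule would make the step strongly exergonic. The forecaster expected an early transition state for so exergonic a step, with the two breaking bonds only moderately stretched. The forecaster thought the acetal carbon beside C5 would stabilise partial radical or cationic character at C5 as C1-C5 loosened, but it was probably mistaken about the cationic part, since the acetal group withdraws electrons inductively. It expected C1-C5 to be the longer of the two bonds at the transition state and C4-C6 to be the shorter. On the barrier, the forecaster argued that two sigma bonds would have to be partly broken before the new ring paid anything back. It expected the acetal group to lower that cost a little.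

Three things to check, then: the lengths, the position of the saddle point, the barrier.

Now the calculation, starting at the saddle point, where the structure has a single imaginary frequency of 533i cm-1. The path has a single stage. Of the stretching of the two breaking bonds in the imaginary mode, C4-C6 makes up 57%.

Lengths next. At the methylene end, the optimised structures give C4-C6 measuring 1.57 Å at the reactant end of the path and C4-C6 measuring 2.07 Å at the transition state. The forecast of 2.15 Å for C4-C6 was 0.08 Å too long, which counts as a hit. The acetal end of the bridge has C1-C5 measuring 1.58 Å at the reactant end of the path and C1-C5 measuring 2.13 Å at the transition state. For that bond, the forecast of 2.35 Å for C1-C5 was 0.22 Å too long. Side by side, C1-C5 at the transition state, 2.13 Å, is longer than C4-C6, 2.07 Å.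

By bond order is meant the Wiberg bond order in the IAO basis, by charge the IAO charge, at B3LYP-D3(BJ)/def2-SVP. How far has each breaking bond come? The two have a bond order of 0.50 for C4-C6 at the transition state and a bond order of 0.45 for C1-C5. C4-C6 has covered 48% of the way to its product bond order, and C1-C5 has covered 52% of the way to its product bond order. On average the two breaking bonds stand at 50% of their change in bond order. Comparing the two, C1-C5 and C4-C6 are about equally far along at the transition state. As to where the saddle point lies along the path, the blind forecast that the transition state would be early does not hold: the saddle point is central.

What does the ring look like at that point? Its bonds include a bond order of 1.20 for C4-C3 at the transition state, a bond order of 1.21 for C10-C1 and a bond order of 1.67 for C3-C10. The other side of the ring has a bond order of 1.19 for C4-C11, a bond order of 1.20 for C1-C8 and a bond order of 1.68 for C8-C11. And the leaving bridge? There the structure has a bond order of 1.39 for C5-C6.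

Last, the energy. The level is ωB97M-V/def2-TZVP//B3LYP-D3(BJ)/def2-SVP in the gas phase and the energies are given in free energy (low modes after Grimme, 1 atm), unless something else is named; a barrier is counted from the minimum at the reactant end of the path. Between reactant and the two products the calculation has a reaction energy of -7.3 kcal/mol in free energy (low modes after Grimme, 1 atm) between the minima at the two ends of the path at ωB97M-V/def2-TZVP//B3LYP-D3(BJ)/def2-SVP in the gas phase. The climb to the transition state comes out as a 32.5 kcal/mol barrier in free energy (low modes after Grimme, 1 atm) above the minimum at the reactant end of the path at ωB97M-V/def2-TZVP//B3LYP-D3(BJ)/def2-SVP in the gas phase. The blind forecast of 31.0 kcal/mol for the barrier in free energy (low modes after Grimme, 1 atm) above the minimum at the reactant end of the path at ωB97M-V/def2-TZVP//B3LYP-D3(BJ)/def2-SVP in the gas phase was 1.5 kcal/mol too low, which counts as a hit.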